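The forecaster could see the drawn structures and the bonds that change, while it could see no number from the calculation. Drawn with its labels, the step is `C[CH:2]=[N+:5]=[N-:4].CCC[C:3]1=[CH:1]CCC1>>CCC[C@:3]12CCC[C@H:1]1[N:4]=[N:5][C@H:2]2C`. The step drawn here, read from left to right, is a 1,3-dipolar cycloaddition of a diazo compound to an alkene. Partner A is `C[CH:2]=[N+:5]=[N-:4]`, which bears C2, N4 and N5, and partner B is `CCC[C:3]1=[CH:1]CCC1`, which bears C1 and C3.

What can be read off the drawing? C2 bears a methyl group and one hydrogen, and it ends the three-atom chain C2, N5, N4. C3 bears the propyl chain and lies in a five-membered ring, where it is double-bonded to C1, which bears one hydrogen. C2-C3 and N4-C1 form, so a new ring of five atoms closes through C1, C3, C2, N5 and N4. C3-C1 drops to a single bond, and C2-N5 drops to a single bond. C3 then has four carbon neighbours.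

How high should the barrier be? The forecaster pictured C2 as the nucleophilic end of the dipole. It reasoned that the alkene carried only alkyl groups and that nothing on it would draw that carbon in. The forecaster argued that C2 would have to bond to the substituted alkene carbon C3. It judged this the less natural pairing electronically. It concluded that the barrier should be high.

Which lengths should the two new bonds have at the transition state? The forecaster reasoned that two substituted carbons meeting head-on would be the hardest pair to bring close. It expected C2-C3 to stay long, and it expected N4-C1 to be the shorter contact. Both should still stand above single-bond length.

What should the transition state look like? The forecaster judged that it would be central because C3 would already have to pyramidalize to take in the incoming carbon.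

Now the calculation, beginning with the saddle point itself. The optimised structure has a single imaginary frequency of 439i cm-1, and along the path the bonds change in one stage. Of the stretching of the two forming bonds in the imaginary mode, C2-C3 makes up 58%.

How long are the new bonds there? The carbon side comes with a C2-C3 distance of 1.56 Å at the product end of the path and a C2-C3 distance of 2.30 Å at the transition state. The forecast of 2.40 Å for C2-C3 came out 0.10 Å too long, which counts as a hit.

On the nitrogen side the calculation has an N4-C1 distance of 1.48 Å at the product end of the path and an N4-C1 distance of 2.25 Å at the transition state. The forecast of 2.25 Å for N4-C1 came out exactly right, which counts as a hit.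

Which pair of frontier orbitals stands closest? The gap from the HOMO of partner B to the LUMO of partner A at B3LYP-D3(BJ)/def2-SVP, 5.0 eV, is smaller than the gap from the HOMO of partner A to the LUMO of partner B at B3LYP-D3(BJ)/def2-SVP, 6.4 eV.

How much energy does the step take? What follows is electronic energy at ωB97M-V/def2-TZVP on geometries from B3LYP-D3(BJ)/def2-SVP in the gas phase, with each barrier counted from the separated molecules, wherever nothing else is named. The climb can be split by partner. The electronic distortion energy of partner A at B3LYP-D3(BJ)/def2-SVP in the gas phase, 19.3 kcal/mol, is larger than that of partner B, 9.2 kcal/mol. The 19.3 kcal/mol of electronic energy to distort partner A, the 9.2 kcal/mol of electronic energy to distort partner B and the electronic interaction energy of -15.6 kcal/mol between them add up to the barrier of 12.9 kcal/mol in electronic energy above the separated molecules at B3LYP-D3(BJ)/def2-SVP in the gas phase. The reference energies give the step a barrier of 16.6 kcal/mol above the separated molecules, in electronic energy at ωB97M-V/def2-TZVP//B3LYP-D3(BJ)/def2-SVP in the gas phase. The blind forecast of 25.0 kcal/mol for the barrier in electronic energy above the separated molecules at ωB97M-V/def2-TZVP//B3LYP-D3(BJ)/def2-SVP in the gas phase came out 8.4 kcal/mol too high. Over the whole step there is a reaction energy that comes to -41.5 kcal/mol between the separate, relaxed molecules of the two sides, in electronic energy at ωB97M-V/def2-TZVP//B3LYP-D3(BJ)/def2-SVP in the gas phase.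

One question remains, the look of the saddle point. The charges are IAO charges and the bond orders are of Wiberg's kind, in the IAO basis, at B3LYP-D3(BJ)/def2-SVP. The new bonds appear there as C2-C3 with a bond order of 0.32 at the transition state and N4-C1 with a bond order of 0.30. The multiple bonds of the two partners appear as C2-N5 with a bond order of 1.28, C3-C1 with a bond order of 1.52 and N5-N4 with a bond order of 2.25. Charge has moved between the partners as well: partner A has given up 0.05 e of charge at the transition state, and partner B has taken up 0.05 e of charge at the transition state. C2-C3 stands at 33% of its change in bond order at the transition state, and N4-C1 stands at 31% of its change in bond order. On average the two forming bonds stand at 32% of their change in bond order. C2-C3 and N4-C1 are about equally far along at the transition state. The blind forecast that the transition state would be central does not hold: this is an early transition state.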